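`[CH:1]#[N+:7][NH-:3].C[Si](C)(C)[C:8](C)=[CH2:6]`

Two bonds have to be made: C1-C6 forms, and N3-C8 forms. The partners are `[CH:1]#[N+:7][NH-:3]` and `C[Si](C)(C)[C:8](C)=[CH2:6]`, and what comes out is `C[Si](C)(C)[C@@:8]1(C)[NH:3][N:7]=[CH:1][CH2:6]1`.

What do the drawn structures say about the atoms involved? In the three-atom partner C1 is a carbon bearing one hydrogen, N7 is the central nitrogen with a formal positive charge, and N3 is the terminal nitrogen with one hydrogen and a formal negative charge. In the alkene C6 is the methylene end, while C8 carries both a methyl group and the trimethylsilyl group.

What happens to the bonds that are already there? C1-N7 is drawn triple in the reactant and double in the product. C6-C8 drops to a single bond. The product is a ring of five atoms in which C8 has become a stereocentre and N3 keeps its hydrogen. The reacting atoms C1, N7, N3, C8 and C6 form a ring of five atoms at the transition state as well.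

Three things remain open. How high is the barrier? Where on the path does the transition state lie? How do the two new bonds stand at points along the way?

Two conventions are needed to read the path. For the energies, unless something else is named, an energy here is an electronic energy at B3LYP-D3(BJ)/def2-SVP in the gas phase, and a barrier is counted from the complex of the two partners. For the bonding, the charges are IAO charges and the bond orders are of Wiberg's kind, in the IAO basis.

Is there any intermediate to stop at between the complex and the ring? According to the calculation, the path has a single stage.

What do the two contacts look like close to the top of the climb? The things to look at are the distance from C1 to the methylene carbon C6 and the distance from N3 to the silyl-bearing carbon C8. The computed path has this: 25% into the stretch of the path in which the bonds change, the electronic energy at B3LYP-D3(BJ)/def2-SVP in the gas phase stands at 9.0 kcal/mol above the complex of the two partners; C1-C6 is 2.33 Å long (bond order 0.23), N3-C8 is 2.59 Å long (0.15).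

Where is the top itself? On this path the transition state lies at 29% of the stretch of the path in which the bonds change, and judged by how far the bond changes have come, the transition state is early.

How high is it? The climb comes out as a barrier in electronic energy above the complex of the two partners at B3LYP-D3(BJ)/def2-SVP in the gas phase that comes to 9.1 kcal/mol. A single-point energy on the same geometries yields a barrier in electronic energy above the complex of the two partners at ωB97M-V/def2-TZVP//B3LYP-D3(BJ)/def2-SVP in the gas phase that comes to 10.5 kcal/mol.

At which points do the two new bonds pass the middle of their change? For the carbon-carbon contact, C1-C6 reaches half of its change at 43% of the stretch of the path in which the bonds change. For the nitrogen-carbon contact, N3-C8 reaches half of its change at 56% of that stretch.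

What remains to be looked at is the product end, where the ring is all but closed and the same two distances can be read again beside the energy. There, 97% into the stretch of the path in which the bonds change, the electronic energy at B3LYP-D3(BJ)/def2-SVP in the gas phase stands at 42.3 kcal/mol below the complex of the two partners; C1-C6 is 1.52 Å long (bond order 0.99), N3-C8 is 1.74 Å long (0.85).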